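`COc1ccccc1[S@@:6](=[O:8])[S:2][CH3:4]`

Of H4-O8, H4-C4 and S2-S6, which have to be made and which broken in `COc1ccccc1[S@@:6](=[O:8])[S:2][CH3:4]>>COc1ccccc1[S:6][OH:8].[S:2]=[CH2:4]`? The step drawn here, read from left to right, is a syn elimination of a thiosulfinate over five centres, giving a thiocarbonyl compound and a sulfenic acid. The left side holds one molecule, the thiosulfinate. Its S6 carries a double bond to O8, a single bond to S2, and a benzene ring with a methoxy group on the ring carbon next to the one bonded to S6. S6 is drawn with a defined configuration. S2 carries C4, a methyl carbon, and H4 is one of the three hydrogens on C4. The right side holds two molecules. In the sulfenic acid, S6 has two neighbours, the benzene ring and O8, and its drawing shows no configuration at S6; O8 bears the former H4. The thiocarbonyl compound is thioformaldehyde, with S2 joined to the methylene end C4. On the product side H4-O8 is new, while H4-C4 and S2-S6 are gone: H4 passes from C4 to O8, and the two sulfur atoms part. C4-S2 rises to a double bond, and S6-O8 drops to a single bond. H4, C4, S2, S6 and O8 are the five atoms of the ring at the transition state. Both levels are run on one set of geometries, from B3LYP-D3(BJ)/def2-SVP; the comparison is of electronic energies in the gas phase; each reaction energy is taken between the separate, relaxed molecules of the two sides. For this step the calculation gives a reaction energy of 24.2 kcal/mol at M06-2X/def2-TZVP and of 25.6 kcal/mol at ωB97M-V/def2-TZVP: a shift of +1.4 kcal/mol. In this class, with 83 steps counted, the median shift is +1.5 kcal/mol and eight of ten fall between +0.9 kcal/mol and +2.0 kcal/mol; this step is among those counted and lies inside that span. With a further step of this class in hand, the reaction energy at ωB97M-V/def2-TZVP is estimated as the one at M06-2X/def2-TZVP plus 1.5 kcal/mol, with a margin of 0.6 kcal/mol (how far that span reaches from its median); the margin tells how well the one level can stand in for the other in this class, not how accurate either is. Applied to this step, the rule turns 24.2 kcal/mol into 25.7 kcal/mol (plus 1.5 kcal/mol); at ωB97M-V/def2-TZVP the calculation gives 25.6 kcal/mol; the difference, 0.1 kcal/mol, is inside the margin.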